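Start with what sits on the reacting atoms in the reaction as drawn: `N#CC/[CH:9]=[S+:7]/[O-:5].CC(C)(C)[C:3]#[CH:1]>>CC(C)(C)[C:3]1=[CH:1][C@H:9](CC#N)[S:7][O:5]1`. The step drawn here, read from left to right, is a 1,3-dipolar cycloaddition of a sulfine (a thiocarbonyl oxide) to an alkyne.

The sulfine is a short chain with a charged end. C9 carries one hydrogen and a cyanomethyl group, which is a methylene carbon bearing the cyano group. The cyano group therefore stands one carbon away from C9, and it is not a reacting site as drawn. C9 is double-bonded to S7. S7 has a formal plus charge and is joined by a single bond to O5, which has a formal minus charge and carries nothing else. The sulfine thus offers C9 at one end of the chain of three reacting atoms and O5 at the other.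

The alkyne has two different ends. C1 is the terminal carbon and carries one hydrogen. C3 carries a tert-butyl group, a quaternary carbon with three methyl groups on it.

Two new bonds form: C9-C1 and O5-C3. In the same step, C9-S7 drops to a single bond and C1-C3 drops to a double bond. S7-O5 is drawn as a single bond on both sides. At the saddle point, C1, C3, O5, S7 and C9 form a ring of five atoms.

The product is a neutral five-membered ring containing sulfur and oxygen side by side. Its tert-butyl group stands on a ring alkene carbon that is also bonded to oxygen, and C9 is now a stereocentre, drawn with one defined configuration, that bears the cyanomethyl group.

Both barriers are electronic energies in the gas phase, counted from the separated molecules, on geometries from B3LYP-D3(BJ)/def2-SVP. From M06-2X/def2-TZVP to ωB97M-V/def2-TZVP this step's barrier goes from 17.9 kcal/mol to 18.0 kcal/mol: by +0.1 kcal/mol. That move has a median of -0.5 kcal/mol in its class (511 steps computed alike) and runs from -1.1 kcal/mol to +0.2 kcal/mol in eight of ten: this step lies inside that span. A small median move, -0.5 kcal/mol: on a next step of this class computed alike allow for 0.7 kcal/mol around the barrier at M06-2X/def2-TZVP with the median added: so near the sum came to the barrier at ωB97M-V/def2-TZVP in eight of ten or more of these steps. For this step too the sum came within the allowance: 17.4 kcal/mol, 0.6 kcal/mol from its barrier at ωB97M-V/def2-TZVP.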